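Start with the groups on the reacting atoms of this step, `C=C(C[CH:5]([OH:4])[CH3:7])[C:1](=O)[OH:3]>>C=C(C[CH:5]=[O:4])[C:1](=O)[CH3:7].[OH2:3]`: C5 carries a hydroxyl group, made up of O4 and H4, and also a methyl group, C7, a hydrogen and a methylene group. That methylene group links C5 to a carbon of a terminal carbon-carbon double bond, and the same alkene carbon holds C1, the carbon of a carboxylic acid group, whose hydroxyl oxygen is O3 and which also has a carbonyl oxygen. The steps of its class are taken from two public data sets and computed anew: those in which the same pattern of bonds between the same elements forms, breaks and changes in order.

You have one molecule on the left, then: a secondary alcohol and a carboxylic acid in the same chain, with two carbon atoms between C5 and C1. Which bonds change? Look at C7. The C5-C7 bond breaks and the new bond C7-C1 forms, which carries the methyl group from the alcohol carbon to the acid carbon. What happens at C1? The C1-O3 bond breaks. And where does H4 go? The O4-H4 bond breaks and the O3-H4 bond forms, so H4 passes from O4 to O3. The C5-O4 bond rises to a double bond.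

What is new on the right? O3, with the former H4 and its own hydrogen, is now a water molecule. C5 is the carbon of an aldehyde group, and C1 is a ketone carbon bearing the methyl group C7. At the saddle point the reacting atoms form a ring of six atoms: C7, C1, O3, H4, O4 and C5.

Electronic energies in the gas phase, barriers from the minimum at the reactant end of the path; both levels on geometries from B3LYP-D3(BJ)/def2-SVP. From M06-2X/def2-TZVP to ωB97M-V/def2-TZVP this step's barrier goes from 93.3 kcal/mol to 93.0 kcal/mol: by -0.3 kcal/mol. The 48 steps of its class computed alike show -2.4 kcal/mol in the median for that change, eight of ten between -2.9 kcal/mol and -1.3 kcal/mol: this step lies over the upper end of that span. The barrier at M06-2X/def2-TZVP with the class's median added came within 1.1 kcal/mol of the barrier at ωB97M-V/def2-TZVP in eight of ten or more of these steps: allow for as much on a next step of the class. For this step the sum did not come within the allowance: 90.9 kcal/mol, 2.1 kcal/mol from its barrier at ωB97M-V/def2-TZVP; with nothing added the two barriers lie 0.3 kcal/mol apart; this step is one of the 48 steps counted.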